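In `C/[CH:5]=[CH:2]\OC(F)(F)F.C1CC1[C:6](=[O:4])[O:1][OH:8]>>C[C@H:5]1[C@@H:2](OC(F)(F)F)[O:8]1.C1CC1[C:6]([OH:4])=[O:1]`, a methyl group sits on C5 and a trifluoromethoxy group on C2 of the alkene, and a cyclopropyl group sits on the carbonyl carbon C6 of the peracid, next to the peroxide link O8-O1. The step drawn here, read from left to right, is an epoxidation of an alkene by a peracid (the Prilezhaev reaction). The alkene `C/[CH:5]=[CH:2]\OC(F)(F)F` has one hydrogen on each of C5 and C2, and its methyl group and the oxygen of its trifluoromethoxy group stand on the same side of the double bond. The peracid `[O:4]=[C:6]([O:1][OH:8])C1CC1` holds the carbonyl oxygen O4 on C6; C6 also bears O1, which is bound to O8, and O8 carries H8. On the product side stands the epoxide `C[C@@H:5]1[O:8][C@@H:2]1OC(F)(F)F`, a three-membered ring of C5, C2 and O8. In this ring C2 is bound to two oxygens, O8 and the oxygen of the trifluoromethoxy group, and C5 to O8 alone. Beside it stands cyclopropanecarboxylic acid `[O:1]=[C:6]([OH:4])C1CC1`, in which O1 is the carbonyl oxygen on C6 and O4 is the hydroxyl oxygen. O8 passes from O1 to the two alkene carbons: O8-O1 breaks, C5-O8 and C2-O8 form, and C5-C2 drops to a single bond. H8 passes from O8 to O4: O8-H8 breaks and H8-O4 forms. C6-O4 drops to a single bond, and O1-C6 rises to a double bond. Only the level of the energy changes: the geometries are those of B3LYP-D3(BJ)/def2-SVP; the energies are electronic, in the gas phase; each reaction energy is taken between the separate, relaxed molecules of the two sides. This step's reaction energy reads -50.9 kcal/mol at B3LYP-D3(BJ)/def2-SVP and -53.1 kcal/mol at ωB97M-V/def2-TZVP: a shift of -2.2 kcal/mol. Within the class, over 503 counted steps, shifts run from -2.8 kcal/mol to -1.4 kcal/mol in eight cases of ten, with a median of -2.0 kcal/mol; among those counted, this step lies inside that span. Given a further step of the class, take 2.0 kcal/mol off the value at B3LYP-D3(BJ)/def2-SVP, and the result estimates its reaction energy at ωB97M-V/def2-TZVP; the margin is 0.8 kcal/mol, as far as that span reaches from the median; the margin tells how well the one level can stand in for the other in this class, not how accurate either is. Worked on this step, -50.9 kcal/mol less 2.0 kcal/mol makes -52.9 kcal/mol, against -53.1 kcal/mol at ωB97M-V/def2-TZVP, 0.2 kcal/mol away, inside the margin.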